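`Cl[C:2]1=[CH:3][CH:6]=[CH:7]C1.FC(F)[CH:8]=[O:1]`

Start with what sits where. Chlorine is on C2, one end of the diene C2-C3-C6-C7, and hydrogen is on C7, the other end; a methylene links C2 and C7 and closes the five-membered ring. On the other partner, the difluoromethyl group sits on C8, the carbonyl carbon, and C8 is double-bonded to O1. The reaction as drawn: `Cl[C:2]1=[CH:3][CH:6]=[CH:7]C1.FC(F)[CH:8]=[O:1]>>FC(F)[C@H:8]1[C@@:2]2(Cl)C[C@H:7]([CH:6]=[CH:3]2)[O:1]1`.

As drawn, from left to right, this step is a hetero-Diels-Alder reaction of a diene with a heterodienophile.

Reading the drawing, two bonds form: C2-C8 and C7-O1. C3-C6 rises to a double bond, and C2-C3, C6-C7 and C8-O1 each drop to a single bond. At the transition state the reacting atoms form a ring of six atoms, and the path studied here is the exo one.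

The forecaster reasoned that a carbonyl was a poorer dienophile than an activated alkene, so the barrier should be noticeably higher than in an all-carbon case. The forecaster expected two features to lower it again. The difluoromethyl group should make C8 more electrophilic, and the chlorine on C2 should polarise the diene toward attack on C8, though this second premise is probably mistaken for the drawn attack by C2, since chlorine, a weak pi donor, would tend to make C7 the more nucleophilic end. The forecaster reasoned that trading two pi bonds for two new single bonds would be favourable. The forecaster expected the lost carbonyl pi bond and the bicyclic product to keep the step only moderately favourable.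

Conventions first: what follows is electronic energy at ωB97M-V/def2-TZVP on geometries from B3LYP-D3(BJ)/def2-SVP in the gas phase, with each barrier counted from the separated molecules, wherever nothing else is named. The calculation gives a barrier of 18.6 kcal/mol at ωB97M-V/def2-TZVP//B3LYP-D3(BJ)/def2-SVP in the gas phase, in electronic energy, above the separated molecules. On this barrier, the blind forecast of 21.0 kcal/mol for the barrier in electronic energy above the separated molecules at ωB97M-V/def2-TZVP//B3LYP-D3(BJ)/def2-SVP in the gas phase proved 2.4 kcal/mol too high.

Now up the ladder of energies. Next comes a barrier of 20.7 kcal/mol at ωB97M-V/def2-TZVP//B3LYP-D3(BJ)/def2-SVP in the gas phase, in electronic energy with zero-point energy, above the separated molecules. The enthalpy counterpart is a barrier of 19.7 kcal/mol at ωB97M-V/def2-TZVP//B3LYP-D3(BJ)/def2-SVP in the gas phase, in enthalpy, above the separated molecules.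

The free energy of activation is the free-energy difference between the saddle point and the starting state, the quantity that enters the rate constant of the step. Here that climb comes out as a barrier of 34.7 kcal/mol at ωB97M-V/def2-TZVP//B3LYP-D3(BJ)/def2-SVP in the gas phase, in free energy (harmonic, 1 atm), above the separated molecules. Treating the low modes after Grimme gives a barrier of 34.8 kcal/mol at ωB97M-V/def2-TZVP//B3LYP-D3(BJ)/def2-SVP in the gas phase, in free energy (low modes after Grimme, 1 atm), above the separated molecules. Changing the standard state gives a barrier of 32.8 kcal/mol at ωB97M-V/def2-TZVP//B3LYP-D3(BJ)/def2-SVP in the gas phase, in free energy (harmonic, 1 M), above the separated molecules, and with the Grimme treatment a barrier of 33.0 kcal/mol at ωB97M-V/def2-TZVP//B3LYP-D3(BJ)/def2-SVP in the gas phase, in free energy (low modes after Grimme, 1 M), above the separated molecules.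

Now the zero of the count. The two partners also form a complex, and from it the calculation shows a barrier of 22.0 kcal/mol at ωB97M-V/def2-TZVP//B3LYP-D3(BJ)/def2-SVP in the gas phase, in electronic energy, above the complex of the two partners. The same zero in free energy yields a barrier of 26.4 kcal/mol at ωB97M-V/def2-TZVP//B3LYP-D3(BJ)/def2-SVP in the gas phase, in free energy (harmonic, 1 atm), above the complex of the two partners. Counted from the complex of the two partners the barrier in electronic energy at B3LYP-D3(BJ)/def2-SVP in the gas phase is 6.4 kcal/mol higher than counted from the separated molecules. Keep basis-set superposition in mind: with a double-zeta basis, partners that sit close use each other's basis functions, so the complex and the saddle point both come out a few kcal/mol too low relative to the separated molecules.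

Last, where the step leads. The step has a reaction energy of -16.7 kcal/mol at ωB97M-V/def2-TZVP//B3LYP-D3(BJ)/def2-SVP in the gas phase, in electronic energy, between the separate, relaxed molecules of the two sides. The blind forecast of -13.0 kcal/mol for the reaction energy in electronic energy between the separate, relaxed molecules of the two sides at ωB97M-V/def2-TZVP//B3LYP-D3(BJ)/def2-SVP in the gas phase proved 3.7 kcal/mol too high. The path has a reaction energy of -12.9 kcal/mol at ωB97M-V/def2-TZVP//B3LYP-D3(BJ)/def2-SVP in the gas phase, in electronic energy, between the minima at the two ends of the path. The geometry level has a reaction energy of -8.7 kcal/mol at B3LYP-D3(BJ)/def2-SVP in the gas phase, in electronic energy, between the minima at the two ends of the path.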